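Which groups sit on the reacting atoms? In the dipole `C/[N+:5]([CH2-:6])=[CH:3]/[C:1](C)=O`, C6 is a methylene end, the nitrogen N5 carries a methyl group, and C3 carries the ketone carbon C1. The alkene partner is `C/[CH:7]=[CH:4]/C` in the methyl member and `CO/[CH:4]=[CH:7]/C` in the methoxy member. Both alkenes have a methyl group on C7. The one change is the group on C4, and C4 is itself an atom that takes a new bond. The reaction of the methyl member is drawn as `C/[N+:5]([CH2-:6])=[CH:3]/[C:1](C)=O.C/[CH:7]=[CH:4]/C>>C[N:5]1[CH2:6][C@H:4](C)[C@@H:7](C)[C@H:3]1[C:1](C)=O`. C3-C7 forms, C6-C4 forms, and the double bonds C7-C4 and N5-C3 drop to single bonds.

What should the methoxy group do to the barrier? The forecaster reasoned that the dipole would be polarized, with C6 as its nucleophilic end and C3 made electron-poor by the ketone. It expected the symmetric alkene of the methyl member to offer no matching polarization. The forecaster argued that the methoxy group on C4 would supply that match, with C6 attacking C4 and a nucleophilic C7 engaging C3. It concluded that the methoxy member should have the lower barrier by a clear gap. The level is ωB97M-V/def2-TZVP//B3LYP-D3(BJ)/def2-SVP in the gas phase, the energies are given in electronic energy and a barrier is counted from the separated molecules, unless something else is named. The blind forecast that the methoxy member would have the lower barrier does not hold: the barrier in electronic energy above the separated molecules at ωB97M-V/def2-TZVP//B3LYP-D3(BJ)/def2-SVP in the gas phase for the methoxy member, 10.2 kcal/mol, is higher than that for the methyl member, 8.9 kcal/mol. On the size of the gap, the blind forecast of 4.0 kcal/mol for the gap by which the methoxy member would lie below the other, both barriers taken in electronic energy above the separated molecules at ωB97M-V/def2-TZVP//B3LYP-D3(BJ)/def2-SVP in the gas phase, came out 5.3 kcal/mol too large.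

What does the swap on C4 do in plain terms? Going from the methyl group to the methoxy group, the barrier in electronic energy above the separated molecules at ωB97M-V/def2-TZVP//B3LYP-D3(BJ)/def2-SVP in the gas phase of the methoxy member lies 1.3 kcal/mol above that of the methyl member.

What happens at C4 itself, the carbon that holds the changed group? The bond orders are of Wiberg's kind, in the IAO basis, at B3LYP-D3(BJ)/def2-SVP. The two members are about the same in the C6-C4 distance, the share of its change in bond order that C3-C7 has made and the share of its change in bond order that C6-C4 has made, all at the transition state.

The next bond to ask about is C3-C7, which forms at the alkene neighbour of C4. Side by side in the calculation, C3-C7 at the transition state of the methyl member, 2.72 Å, is longer than that bond at the transition state of the methoxy member, 2.63 Å.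

How do the two new bonds stand within each member? For the methyl group on C4, C6-C4 at the transition state of the methyl member, 2.09 Å, is shorter than C3-C7, 2.72 Å, and at the transition state of the methyl member, C3-C7 is less advanced than C6-C4. For the methoxy group on C4, C3-C7 at the transition state of the methoxy member, 2.63 Å, is longer than C6-C4, 2.11 Å, and at the transition state of the methoxy member, C6-C4 is further along than C3-C7.

Where on the path do the two saddle points lie? The transition state is early in both members.

Where does each step end? Both close the ring, to `CC(=O)[C@@H]1[C@H](C)[C@@H](C)CN1C` in the methyl member and `CO[C@@H]1CN(C)[C@@H](C(C)=O)[C@H]1C` in the methoxy member. The reaction energy in electronic energy between the separate, relaxed molecules of the two sides at ωB97M-V/def2-TZVP//B3LYP-D3(BJ)/def2-SVP in the gas phase for the methoxy member, -52.6 kcal/mol, is higher than that for the methyl member, -55.7 kcal/mol.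

The energies from the geometry optimisations give a second pair of barriers: the barrier in electronic energy above the separated molecules at B3LYP-D3(BJ)/def2-SVP in the gas phase for the methoxy member, 5.0 kcal/mol, is higher than that for the methyl member, 3.5 kcal/mol.

How does the barrier go with the C3-C7 distance at the transition state?

In this pair the lower barrier in electronic energy above the separated molecules at ωB97M-V/def2-TZVP//B3LYP-D3(BJ)/def2-SVP in the gas phase goes with the longer C3-C7 distance at the transition state.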